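Which bonds are new and which are gone in the step `C[Si](C)(C)[C:1](=[O:2])[CH:3]=[C:6]=[O:7].[CH:10]#[CH:4]>>C[Si](C)(C)[c:1]1[o:2][cH:10][cH:4][c:6](=[O:7])[cH:3]1`, and what sits at its reacting atoms?

As drawn, from left to right, this step is a [4+2] cycloaddition of an alpha-oxoketene with an alkyne to a 4H-pyran-4-one.

The reacting oxygen O2 is the carbonyl oxygen of `C[Si](C)(C)[C:1](=[O:2])[CH:3]=[C:6]=[O:7]`, and the carbon that holds it, C1, also bears the trimethylsilyl group. The other reacting atom of this molecule is C6, the ketene carbon that bears O7. A single hydrogen stands on C3, the carbon between C1 and C6. The partner `[CH:10]#[CH:4]` is acetylene, and each of its two carbons, C10 and C4, carries one hydrogen. The product side is one molecule, `C[Si](C)(C)c1cc(=O)cco1`, with a six-membered ring of one oxygen atom and five carbon atoms.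

Two bonds form: O2-C10 joins the carbonyl oxygen to one end of the alkyne, and C6-C4 joins the ketene carbon to the other end. Of the bonds on the reactant side, none breaks completely. What is gone is multiple-bond character in three places: O2-C1 drops to a single bond, C3-C6 drops to a single bond, and C10-C4, a triple bond on the reactant side, drops to a double bond. C1-C3 rises to a double bond.

In this class two molecules become one; energies, geometries and harmonic frequencies alike come from B3LYP-D3(BJ)/def2-SVP, gas phase; the two reaction energies told here are taken between the separate, relaxed molecules of the two sides, as the product side's energy less the reactant side's. This step has an electronic reaction energy of -68.7 kcal/mol; with zero-point energy it stands at -62.3 kcal/mol: a correction of +6.4 kcal/mol. The correction is a change in zero-point energy, the energy that every vibration keeps even at absolute zero: one molecule made from two has more vibrations than the two had together. Across all classes, over 22,029 computed steps in which two molecules become one (none larger than 28 non-hydrogen atoms), the correction has a median of +4.5 kcal/mol, and four in five lie between +3.4 kcal/mol and +5.6 kcal/mol; for a similar step of a class not counted here: add 4.5 kcal/mol to its electronic reaction energy; margin 1.1 kcal/mol. That margin comes from the classes counted, most of them cycloadditions, and holds less often outside them. +5.6 kcal/mol is the median correction of 277 counted steps of this one class; four in five of them lie from +5.1 kcal/mol to +6.2 kcal/mol; this step lies over that range. On a further step of the class the estimate of the reaction energy with zero-point energy is its electronic reaction energy plus 5.6 kcal/mol, give or take 0.6 kcal/mol, as far as that range reaches from the median; the two margins come from how far the corrections scatter; the error of the level itself is in neither. The coarser rule, worked on this step, gives -64.2 kcal/mol where the calculation has -62.3 kcal/mol: 1.9 kcal/mol apart, outside the coarser rule's margin of 1.1 kcal/mol. The class's rule yields -68.7 kcal/mol plus 5.6 kcal/mol, that is -63.1 kcal/mol, and leaves 0.8 kcal/mol to the computed -62.3 kcal/mol: outside the class's margin of 0.6 kcal/mol; here the class's rule comes nearer.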